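Start with what sits on the reacting carbons. The diene `[CH2:8]=[CH:9][C:1](=[CH2:6])C` has two methylene ends, C6 and C8. C6 is joined to C1, which bears the methyl group, and C8 is joined to C9, which bears only hydrogen. The partner `O=C1[CH:3]=[CH:2]C(=O)N1` is a five-membered ring in which the double bond C3-C2 has a carbonyl group on each side, and the two carbonyl groups are bridged by nitrogen. Two new bonds are drawn: C8-C3 forms and C6-C2 forms. C8-C9, C1-C6 and C3-C2 each drop to a single bond, while C9-C1 rises to a double bond. At the transition state the reacting atoms form a ring of six, and the approach studied is the endo one. The product is `CC1=CC[C@@H]2C(=O)NC(=O)[C@@H]2C1`.

The forecaster reasoned that the two carbonyl groups beside C2 and C3 make the alkene a willing partner, and it thought that the methyl group on the diene helps a little further. From this the climb was expected to be an easy one for an addition of this type. For the energy released, the forecaster argued that two carbon-carbon single bonds are bought for two pi bonds. It thought that the fused rings of the product cost next to nothing, so the step should run strongly toward the product.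

Now to the numbers, and a convention is needed at the outset: energies are given in electronic energy at ωB97M-V/def2-TZVP//B3LYP-D3(BJ)/def2-SVP in the gas phase, unless something else is named, and a barrier is counted from the separated molecules. The calculation finds a barrier in electronic energy above the separated molecules at ωB97M-V/def2-TZVP//B3LYP-D3(BJ)/def2-SVP in the gas phase that comes to 11.8 kcal/mol. On the height of the saddle point, the blind forecast of 15.0 kcal/mol for the barrier in electronic energy above the separated molecules at ωB97M-V/def2-TZVP//B3LYP-D3(BJ)/def2-SVP in the gas phase was 3.2 kcal/mol too high. The blind forecast of -40.0 kcal/mol for the reaction energy in electronic energy between the separate, relaxed molecules of the two sides at ωB97M-V/def2-TZVP//B3LYP-D3(BJ)/def2-SVP in the gas phase was 11.3 kcal/mol too high.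

That bare number is only one way of quoting the same saddle point. As for vibrations, going from electronic energy to electronic energy with zero-point energy at B3LYP-D3(BJ)/def2-SVP in the gas phase raises the barrier, counted from the separated molecules, by 1.6 kcal/mol. With thermal terms added, going from electronic energy to enthalpy at B3LYP-D3(BJ)/def2-SVP in the gas phase moves the barrier, counted from the separated molecules, by 0.9 kcal/mol, which counts as about the same. The next kind of energy changes the look of things: going from electronic energy to free energy (harmonic, 1 atm) at B3LYP-D3(BJ)/def2-SVP in the gas phase raises the barrier, counted from the separated molecules, by 14.5 kcal/mol. When the soft vibrations are handled after Grimme, the same saddle point has a barrier in free energy (low modes after Grimme, 1 atm) above the separated molecules at ωB97M-V/def2-TZVP//B3LYP-D3(BJ)/def2-SVP in the gas phase that comes to 26.6 kcal/mol. The standard state of a free energy is the concentration or pressure at which every species is taken to be present, and for dissolved species the custom is one mole per litre. With that standard state the saddle point has a barrier in free energy (low modes after Grimme, 1 M) above the separated molecules at ωB97M-V/def2-TZVP//B3LYP-D3(BJ)/def2-SVP in the gas phase that comes to 24.7 kcal/mol.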